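The question is which bonds change in `CC[C:5](=[CH2:7])[CH2:9][O:2][C:8](N(C)C)=[S:3]>>CC[C:5]([CH2:7][S:3][C:8](N(C)C)=[O:2])=[CH2:9]`, and what barrier the calculation gives for this step. In the reactant, C5 bears an ethyl group and is joined by a double bond to the methylene end C7 and by a single bond to the methylene carbon C9. C9 carries O2, and O2 links it to the thiocarbonyl carbon C8, which bears a dimethylamino group and the doubly bonded sulfur S3. The step drawn here, read from left to right, is a concerted [3,3] rearrangement of an O-allylic thiono compound to the S-allylic thiolo compound. S3-C7 forms and O2-C9 breaks. C5-C7 drops to a single bond and C9-C5 rises to a double bond, which leaves C9 as the new methylene end on C5. S3-C8 drops to a single bond and C8-O2 rises to a double bond: C8 now bears the carbonyl oxygen O2, the dimethylamino group and S3, and S3 links it to C7. At the saddle point the reacting atoms form a ring of six atoms in the chair shape. Gas phase, electronic energies, barriers from the reactant at its lowest located minimum; the geometries come from B3LYP-D3(BJ)/def2-SVP. At B3LYP-D3(BJ)/def2-SVP this step's barrier is 27.7 kcal/mol, at B3LYP-D3(BJ)/def2-TZVP 26.7 kcal/mol: a move by -1.0 kcal/mol. The 201 steps of its class computed alike show -1.4 kcal/mol in the median for that change, eight of ten between -2.1 kcal/mol and -0.8 kcal/mol: this step lies inside that span. Take the barrier at B3LYP-D3(BJ)/def2-SVP of a next step computed alike and add the median of its class; the barrier at B3LYP-D3(BJ)/def2-TZVP should lie within 0.7 kcal/mol of that: it held in eight of ten or more of these steps. This step's own barriers, 27.7 kcal/mol at B3LYP-D3(BJ)/def2-SVP and 26.7 kcal/mol at B3LYP-D3(BJ)/def2-TZVP, differ by 1.0 kcal/mol; the class's median added gives a sum of 26.3 kcal/mol, 0.4 kcal/mol away: within the allowance. This step belongs to the 201 steps counted.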